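What could the forecaster see? It saw the structures, the bonds that change, the level and the medium. It saw no number of the calculation, and so no barrier and no length at the transition state. The reaction in front of it is `CC[C@@H](C)C(=O)O[C@H]1C([C@@H](C)CCCO)=C(C)C[C@H]2OC(=O)[C:7](=[CH2:2])[C@H]21.C1CC[CH:9]CC1>>CC[C@@H](C)C(=O)O[C@H]1C([C@@H](C)CCCO)=C(C)C[C@H]2OC(=O)[C:7]([CH2:2][CH:9]3CCCCC3)[C@H]21`. The numbers come from OrbMol v2, a neural network potential.

What can anyone read off this drawing? The substrate holds a five-membered ring with an ester link inside it. That ring bears an exocyclic methylene group. C2 is the methylene carbon, double-bonded to the ring atom C7, and C7 stands next to the carbonyl carbon. The cyclohexyl radical has its unpaired electron on C9. C2-C9 forms, and C2-C7 drops to a single bond. In the product the unpaired electron is drawn on C7.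

Read left to right, it is an addition of a carbon radical to the methylene end of an alkene that bears a carbonyl group.

What would a reader of structures alone make of this? The forecaster reasoned that a secondary alkyl radical should be electron-rich, and that the alkene should offer a low-lying acceptor orbital. Partial charge transfer between the two should stabilise the transition state. The forecaster judged that C2 should be easy to reach because it carries only hydrogens. Some cost was expected for the radical, which would have to pyramidalise. The forecaster concluded that the barrier above the separated molecules should stay positive, even with long-range attraction between the partners. It also reasoned that a strongly exothermic step should have a reactant-like transition state, with C2-C9 long.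

Two things now have to be known: the height of the barrier and the length of C2-C9 at the transition state. One convention comes first: numbers mean electronic energy, gas phase, with barriers from the separated molecules, save where noted.

What does the whole step release? Between its two sides stands a -34.1 kcal/mol reaction energy between the separate, relaxed molecules of the two sides. Only one starting conformer was followed. The energy of the separated reactants was raised by four tenths of a kcal/mol, a correction fitted to DFT for this class.

That figure says nothing yet about the saddle point, so how high does that lie? The calculation finds a barrier that comes to 2.4 kcal/mol above the complex of the two partners.

Counted from the complex of the two partners the barrier is 4.6 kcal/mol higher than counted from the separated molecules.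

The second count is a barrier that comes to -2.2 kcal/mol above the separated molecules.

The blind forecast of 4.0 kcal/mol for the barrier above the separated molecules turned out 6.2 kcal/mol too high.

The separated molecules first bind to the complex; the saddle point lies above that complex and below the separated molecules: hence the minus sign.

A barrier alone gives no picture of the structures, so what do the bonds look like? The drawn double bond comes out with C2-C7 measuring 1.32 Å at the reactant end of the path, then C2-C7 measuring 1.35 Å at the transition state and C2-C7 measuring 1.48 Å at the product end of the path.

That leaves the new bond, and the computed structures give C2-C9 measuring 1.55 Å, against C2-C9 measuring 2.36 Å at the transition state.

The forecast of 2.32 Å for C2-C9 turned out 0.04 Å too short, which counts as a hit. The potential learned from ωB97M-V/def2-TZVPD.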